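In `[CH:1]#[N+:6][CH2-:8]` a terminal carbon bearing one hydrogen, C1, is joined to the positively charged N6, and N6 carries the methylene carbon C8 with its formal negative charge. The partner `[CH2:5]=[CH:2]SC` is an alkene in which C2 bears a methylsulfanyl group and C5 is an unsubstituted methylene end. The labelled reaction is `[CH:1]#[N+:6][CH2-:8].CS[CH:2]=[CH2:5]>>CS[C@@H:2]1[CH2:8][N:6]=[CH:1][CH2:5]1`. C1 bonds to C5 and C8 bonds to C2, so the three-atom chain C1, N6, C8 and the two alkene carbons close a five-membered ring in the product `CS[C@H:2]1[CH2:5][CH:1]=[N:6][CH2:8]1`. In that ring the sulfur substituent stays on C2, next to C8, and both formal charges are gone. C1-C5 forms and C8-C2 forms, while C5-C2 drops to a single bond and C1-N6 drops from a triple to a double bond. The saddle point and the minima on both sides of it were optimised at B3LYP-D3(BJ)/def2-SVP in the gas phase; each of the other levels is a single-point evaluation on those same structures. Two questions are open. How high is the barrier for joining the two molecules? By how much does its value differ when another level is applied to the same set of structures? As a convention for the energies, what follows is electronic energy at B3LYP-D3(BJ)/def2-SVP in the gas phase wherever nothing else is named, with each barrier counted from the separated molecules. The shifts are taken in the order of the level names. For the level that keeps the basis set of the geometry, set against B3LYP-D3(BJ)/def2-SVP, PBE0-D3(BJ)/def2-SVP//B3LYP-D3(BJ)/def2-SVP lowers the barrier, counted from the separated molecules, by 1.3 kcal/mol, both in electronic energy in the gas phase. Two levels with another basis set remain. In the calculation, set against B3LYP-D3(BJ)/def2-SVP, M06-2X/def2-TZVP//B3LYP-D3(BJ)/def2-SVP raises the barrier, counted from the separated molecules, by 3.0 kcal/mol, both in electronic energy in the gas phase. Finally, set against B3LYP-D3(BJ)/def2-SVP, ωB97M-V/def2-TZVP//B3LYP-D3(BJ)/def2-SVP raises the barrier, counted from the separated molecules, by 2.9 kcal/mol, both in electronic energy in the gas phase. The barriers themselves come next, in the same order. The starting value is a barrier in electronic energy above the separated molecules at B3LYP-D3(BJ)/def2-SVP in the gas phase that comes to 7.3 kcal/mol. The single point on these structures yields a barrier in electronic energy above the separated molecules at PBE0-D3(BJ)/def2-SVP//B3LYP-D3(BJ)/def2-SVP in the gas phase that comes to 6.0 kcal/mol. Next comes a barrier in electronic energy above the separated molecules at M06-2X/def2-TZVP//B3LYP-D3(BJ)/def2-SVP in the gas phase that comes to 10.3 kcal/mol. The remaining single point has a barrier in electronic energy above the separated molecules at ωB97M-V/def2-TZVP//B3LYP-D3(BJ)/def2-SVP in the gas phase that comes to 10.2 kcal/mol.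

What does ring closure release between the separate molecules of the two sides? The optimised structures give a -68.8 kcal/mol reaction energy in electronic energy between the separate, relaxed molecules of the two sides at B3LYP-D3(BJ)/def2-SVP in the gas phase. The corresponding single points yield a -78.9 kcal/mol reaction energy in electronic energy between the separate, relaxed molecules of the two sides at PBE0-D3(BJ)/def2-SVP//B3LYP-D3(BJ)/def2-SVP in the gas phase. Then comes a -71.3 kcal/mol reaction energy in electronic energy between the separate, relaxed molecules of the two sides at M06-2X/def2-TZVP//B3LYP-D3(BJ)/def2-SVP in the gas phase. The list closes with a -74.7 kcal/mol reaction energy in electronic energy between the separate, relaxed molecules of the two sides at ωB97M-V/def2-TZVP//B3LYP-D3(BJ)/def2-SVP in the gas phase.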